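`COC(=O)[C:5]1=[C:9](C=O)[CH2:6][C:8](=[O:2])[CH2:4]1`

The ester group sits on C5 and the formyl group on C9, and these two carbons share the double bond of a five-membered ring. On either side of the ketone carbon C8, which carries O2, stands a methylene carbon: C4 on one side, C6 on the other. C4 is bonded to C5, and C6 to C9. The step as drawn runs `COC(=O)[C:5]1=[C:9](C=O)[CH2:6][C:8](=[O:2])[CH2:4]1>>COC(=O)[C:5]([C:9](C=O)=[CH2:6])=[CH2:4].[C-:8]#[O+:2]`. As drawn, from left to right, this step is a cheletropic loss of carbon monoxide from a cyclic ketone to a diene.

Which bonds change? C6-C8 breaks and C4-C8 breaks, so C8 leaves with O2 as carbon monoxide. C6-C9 rises to a double bond, C5-C4 rises to a double bond, C8-O2 rises to a triple bond, and C9-C5 drops to a single bond.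

The saddle point and the minima on both sides were optimised at B3LYP-D3(BJ)/def2-SVP, and each further level named here is a single point on those geometries. That leaves three questions. How high is the barrier at the geometry's own level, what is the reaction energy there, and how far does each number differ from level to level?

The level is B3LYP-D3(BJ)/def2-SVP in the gas phase and the energies are given in electronic energy, unless something else is named; a barrier is counted from the reactant at its lowest located minimum. The geometry's own level has a 53.8 kcal/mol barrier in electronic energy above the reactant at its lowest located minimum at B3LYP-D3(BJ)/def2-SVP in the gas phase. For the passage from the ring to the diene and carbon monoxide, the calculation finds a reaction energy in electronic energy between the separate, relaxed molecules of the two sides at B3LYP-D3(BJ)/def2-SVP in the gas phase that comes to 32.7 kcal/mol.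

What does the dispersion term contribute to that barrier? At B3LYP-D3(BJ)/def2-SVP, in electronic energy, the D3(BJ) dispersion term lowers the barrier, counted from the reactant at its lowest located minimum, by 1.3 kcal/mol. The level that leaves the term out has a 55.2 kcal/mol barrier in electronic energy above the reactant at its lowest located minimum at B3LYP/def2-SVP//B3LYP-D3(BJ)/def2-SVP in the gas phase. Beside it stands a reaction energy in electronic energy between the separate, relaxed molecules of the two sides at B3LYP/def2-SVP//B3LYP-D3(BJ)/def2-SVP in the gas phase that comes to 30.0 kcal/mol.

What does a single point at M06-2X/6-31G(d) give? Here the climb comes out as a 54.4 kcal/mol barrier in electronic energy above the reactant at its lowest located minimum at M06-2X/6-31G(d)//B3LYP-D3(BJ)/def2-SVP in the gas phase. Set against B3LYP-D3(BJ)/def2-SVP, M06-2X/6-31G(d)//B3LYP-D3(BJ)/def2-SVP moves the barrier, counted from the reactant at its lowest located minimum, by 0.6 kcal/mol, which counts as about the same, both in electronic energy in the gas phase. The two sides of the step are then separated by a reaction energy in electronic energy between the separate, relaxed molecules of the two sides at M06-2X/6-31G(d)//B3LYP-D3(BJ)/def2-SVP in the gas phase that comes to 30.3 kcal/mol.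

And PBE0-D3(BJ)/def2-TZVP? The saddle point now stands at a 57.4 kcal/mol barrier in electronic energy above the reactant at its lowest located minimum at PBE0-D3(BJ)/def2-TZVP//B3LYP-D3(BJ)/def2-SVP in the gas phase. Set against B3LYP-D3(BJ)/def2-SVP, PBE0-D3(BJ)/def2-TZVP//B3LYP-D3(BJ)/def2-SVP raises the barrier, counted from the reactant at its lowest located minimum, by 3.6 kcal/mol, both in electronic energy in the gas phase. The step as a whole carries a reaction energy in electronic energy between the separate, relaxed molecules of the two sides at PBE0-D3(BJ)/def2-TZVP//B3LYP-D3(BJ)/def2-SVP in the gas phase that comes to 37.5 kcal/mol.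

One functional remains, and it comes with two basis sets. What does ωB97X-D/6-311+G(d,p) give? The climb there is a 58.7 kcal/mol barrier in electronic energy above the reactant at its lowest located minimum at ωB97X-D/6-311+G(d,p)//B3LYP-D3(BJ)/def2-SVP in the gas phase. Set against B3LYP-D3(BJ)/def2-SVP, ωB97X-D/6-311+G(d,p)//B3LYP-D3(BJ)/def2-SVP raises the barrier, counted from the reactant at its lowest located minimum, by 4.8 kcal/mol, both in electronic energy in the gas phase. Beside it stands a reaction energy in electronic energy between the separate, relaxed molecules of the two sides at ωB97X-D/6-311+G(d,p)//B3LYP-D3(BJ)/def2-SVP in the gas phase that comes to 30.6 kcal/mol.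

The last single point has a 58.4 kcal/mol barrier in electronic energy above the reactant at its lowest located minimum at ωB97X-D/def2-TZVP//B3LYP-D3(BJ)/def2-SVP in the gas phase. The step as a whole carries a reaction energy in electronic energy between the separate, relaxed molecules of the two sides at ωB97X-D/def2-TZVP//B3LYP-D3(BJ)/def2-SVP in the gas phase that comes to 29.8 kcal/mol. Set against B3LYP-D3(BJ)/def2-SVP, ωB97X-D/def2-TZVP//B3LYP-D3(BJ)/def2-SVP raises the barrier, counted from the reactant at its lowest located minimum, by 4.5 kcal/mol, both in electronic energy in the gas phase.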